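`c1ccc(O/[CH:7]=[CH:9]/[O:6][CH2:3][C:8]#[CH:5])cc1>>c1ccc(O[C@@H:7]([CH:5]=[C:8]=[CH2:3])[CH:9]=[O:6])cc1`

`c1ccc(/[CH:7]=[CH:9]/[O:6][CH2:3][C:8]#[CH:5])nc1>>c1ccc([C@@H:7]([CH:5]=[C:8]=[CH2:3])[CH:9]=[O:6])nc1`

The pair shown is made of two reactions of a single class: from left to right as drawn, a propargyl Claisen-type [3,3]-sigmatropic rearrangement to an allene each time.

Swap one group on C7 and the phenoxy member becomes the 2-pyridyl member: the phenoxy member has a phenyl ring tied to C7 through an oxygen, and the 2-pyridyl member has a pyridine ring tied directly to C7 through the ring carbon beside the nitrogen. On the left-hand side of each reaction stands an open-chain ether: O6 links C9, one end of the C7-C9 double bond, to the methylene carbon C3, which carries the C8-C5 triple bond, with a terminal hydrogen on C5. On the right-hand side stands an aldehyde, with O6 as the carbonyl oxygen on C9. Its neighbour C7 carries a hydrogen and an allene, the chain C5, C8 and C3, with C3 as the methylene end. In both members C7-C5 forms and O6-C3 breaks. C9-O6 rises to a double bond, C3-C8 rises to a double bond, C7-C9 drops to a single bond, and C8-C5 drops to a double bond. The changed group sits directly on C7, an atom whose bonds change: on an alkene carbon on the left, and on a stereocentre on the right.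

The same structures, those optimised at B3LYP-D3(BJ)/def2-SVP, are used at both levels; the four reaction energies are electronic energies, computed for the gas phase; lower means more negative or less positive, and a lower member is named only where the two differ by more than 1.0 kcal/mol; one definition serves both members: right-hand side less left-hand side, taken between the reactant and the product, each at its lowest located minimum.

The reaction energies at B3LYP/def2-SVP are -22.5 kcal/mol (the phenoxy member) and -16.8 kcal/mol (the 2-pyridyl member): a difference of 5.7 kcal/mol, and the phenoxy member lies lower.

At B3LYP-D3(BJ)/def2-SVP the phenoxy member shows a reaction energy of -25.3 kcal/mol, the 2-pyridyl member one of -18.5 kcal/mol: the phenoxy member is lower in reaction energy by 6.8 kcal/mol.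

The difference, the 2-pyridyl member's reaction energy less the phenoxy member's, is what a formal exchange would cost or give: the 2-pyridyl member's reaction forwards together with the phenoxy member's backwards.

The shifts from B3LYP/def2-SVP to B3LYP-D3(BJ)/def2-SVP are -2.8 kcal/mol (the phenoxy member) and -1.7 kcal/mol (the 2-pyridyl member): the difference goes from +5.7 kcal/mol to +6.8 kcal/mol, a change of 1.1 kcal/mol.

In this class, where 79 pairs of 54 reactions are counted, signs aside, the median is 1.9 kcal/mol for a reaction energy's shift and 0.8 kcal/mol for a difference's change, and 1.5 kcal/mol bounds the change in eight pairs out of ten; a lower member can be named at B3LYP/def2-SVP in 72 pairs: at B3LYP-D3(BJ)/def2-SVP the same member is lower in 67, the other in none, and the call is too close in 5; that count includes this pair.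

For a pair of the class that was not counted, estimate the difference at B3LYP-D3(BJ)/def2-SVP by the one at B3LYP/def2-SVP; eight times out of ten the two lie within 1.5 kcal/mol; of the 72 ranked pairs the ranking survives in 67; for a single reaction energy the median shift is 1.9 kcal/mol, two times the difference's 0.8 kcal/mol or more; whether either level is right in itself, these counts do not say.

The rule, applied to this pair, misses by 1.1 kcal/mol, within the 1.5 kcal/mol allowed; and the phenoxy member keeps the lower reaction energy from B3LYP/def2-SVP to B3LYP-D3(BJ)/def2-SVP.

How often such an estimate holds was counted on some computed cases of the class; for further cases it may hold less often.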